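`C[C:7](C)=[N:1][C@@:5](C)(O)[NH2:4]`

The ring of atoms to watch in this step has four members at the saddle point, C7, N1, C5 and N4, and the reaction as drawn is `C[C:7](C)=[N:1][C@@:5](C)(O)[NH2:4]>>C[C:7](C)(/[N:1]=[C:5](/C)O)[NH2:4]`. The steps classed with this one are steps that start from one molecule, taken from a public data set and computed anew; they share one pattern of bonds with it: a carbon-nitrogen bond forms, a carbon-nitrogen bond breaks, a carbon-nitrogen single bond becomes a double bond and a carbon-nitrogen double bond becomes a single bond. In the steps of one class the same bonds change and the same ones share an atom; the members have at most 10 non-hydrogen atoms.

Reactant and product are isomers, both neutral as drawn. The reactant is one open chain with N1 in its middle. On one side of N1 stands C7, joined to it by a double bond and carrying two methyl groups. On the other side stands C5, a saturated carbon joined to N1 by a single bond. C5 also carries a methyl group, a hydroxyl group and the amino nitrogen N4. Those four groups on C5 are all different, and C5 is a stereocentre, drawn with one definite handedness. N1 links the two carbons, and the amino nitrogen N4 is the atom that changes partner. C5-N4 breaks and C7-N4 forms. C7-N1 drops to a single bond, and C5-N1 rises to a double bond. In the product C7 is a saturated carbon bearing N1, N4 and two methyl groups, and C5, its handedness gone, bears the methyl and hydroxyl groups beside its double bond to N1.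

The two barriers are taken from the minimum at the reactant end of the path; one level serves throughout, B3LYP-D3(BJ)/def2-SVP in the gas phase, for geometries and harmonic frequencies too; in this class one molecule passes through the saddle point. To the electronic barrier is added the change in zero-point energy, the energy that a molecule's vibrations keep even at absolute zero. -1.1 kcal/mol: that is the correction of this step, whose barrier is 49.8 kcal/mol in electronic energy and 48.7 kcal/mol with zero-point energy. The class is counted over 99 steps: their median correction is -1.6 kcal/mol, and four in five of them fall between -2.5 kcal/mol and -0.8 kcal/mol; the step told here lies inside that range. The rule to carry over: electronic barrier less 1.6 kcal/mol gives the barrier with zero-point energy, within 0.9 kcal/mol for at least four in five counted steps. On this step the rule predicts 48.2 kcal/mol, the calculation finds 48.7 kcal/mol, 0.5 kcal/mol away, inside the margin.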